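At the reactant end of the path stand two molecules, `[BH3-:4][NH3+:9]` and `FC(F)[C:5](C1CCC1)=[O:6]`. In the first, B4 and N9 are joined to each other, with a formal negative charge on B4 and a formal positive charge on N9. B4 carries three hydrogens, H4 among them, and N9 carries three hydrogens, H9 among them. In the second, C5 is double-bonded to O6 and carries a difluoromethyl group and a ring. That ring has four carbon atoms.

As drawn, the reaction is `[BH3-:4][NH3+:9].FC(F)[C:5](C1CCC1)=[O:6]>>[BH2:4][NH2:9].FC(F)[C@@H:5](C1CCC1)[OH:6]`.

As drawn, from left to right, this step is a transfer of two hydrogens from an amine borane to a carbonyl group.

Reading across the arrow, H9 goes from N9 to O6, and H4 goes from B4 to C5. Two bonds form, H9-O6 and H4-C5. Two bonds break, H9-N9 and B4-H4. C5-O6 drops to a single bond. On the right side, C5 has four different groups on it: the former H4, O6, the difluoromethyl group and the ring. The formal charges on B4 and N9 are gone from that side of the drawing.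

Now the path itself. The level is B3LYP-D3(BJ)/def2-SVP in the gas phase and the energies are given in electronic energy, unless something else is named; a barrier is counted from the complex of the two partners. By bond order is meant the Wiberg bond order in the IAO basis, by charge the IAO charge. The atoms to watch are H9, with N9 and O6, and H4, with B4 and C5. 3% into the stretch of the path in which the bonds change, the electronic energy at B3LYP-D3(BJ)/def2-SVP in the gas phase stands at 2.1 kcal/mol above the complex of the two partners; H9-O6 is 1.75 Å long (bond order 0.08), H4-C5 is 2.02 Å long (0.07), H9-N9 is 1.04 Å long (0.82), B4-H4 is 1.23 Å long (0.88).

Where on the path does the transition state lie? The transition state comes at 42% of the stretch of the path in which the bonds change.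

How far have the four forming and breaking bonds come at that point? The four forming and breaking bonds have made 35% of their change in bond order at the transition state, on average: by that measure (under 40% early, over 60% late) it is early; where it lies on the way, in per cent of the stretch, is another measure.

And how high is the transition state? The climb to it comes out as a 5.9 kcal/mol barrier in electronic energy above the complex of the two partners at B3LYP-D3(BJ)/def2-SVP in the gas phase. Beside it stands a 9.5 kcal/mol barrier in electronic energy above the complex of the two partners at ωB97M-V/def2-TZVP//B3LYP-D3(BJ)/def2-SVP in the gas phase.

H4 has two bonds to compare, B4-H4 and H4-C5. How do they stand against each other at the transition state? B4-H4 and H4-C5 are about equally far along at the transition state.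

H9 has two bonds as well, H9-N9 and H9-O6. Do these two change together or one after the other? Along the path H9-O6 and H9-N9 change together. Along the path the bonds change in one stage.

How far have H9 and H4 come on their way to O6 and C5 near the close of the stretch? 97% into the stretch of the path in which the bonds change, the electronic energy at B3LYP-D3(BJ)/def2-SVP in the gas phase stands at 14.3 kcal/mol below the complex of the two partners; H9-O6 is 0.98 Å long (bond order 0.79), H4-C5 is 1.11 Å long (0.84), H9-N9 is 1.92 Å long (0.08), B4-H4 is 1.84 Å long (0.08). At 97% of that stretch the path is not yet at its end: the energy there lies 8.0 kcal/mol above the minimum at the product end of the path. The calculation gives a reaction energy of -22.3 kcal/mol in electronic energy between the minima at the two ends of the path at B3LYP-D3(BJ)/def2-SVP in the gas phase.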